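Notes to self on `C[C:7](N)=[O:6].C=[N:8][O:3][CH3:5]>>[O:3]=[CH2:5].C=[N:8][C:7](C)(N)[OH:6]`. What sits where: C7 is the carbonyl carbon of `C[C:7](N)=[O:6]`, carrying a methyl group, an amino group and the doubly bonded O6. In `C=[N:8][O:3][CH3:5]`, N8 is doubly bonded to a methylene carbon and singly bonded to O3. O3 carries the methyl carbon C5, and H5 is one of the hydrogens on C5.

Comparing the two sides as drawn: N8-C7 forms and H5-O6 forms. C5-H5 breaks and O3-N8 breaks. C7-O6 drops to a single bond, and C5-O3 rises to a double bond. That gives `[CH2:5]=[O:3]` and `C=[N:8][C:7](C)(N)[OH:6]`. The reacting atoms C7, O6, H5, C5, O3 and N8 make up a ring of six atoms at the transition state.

Before any numbers, the blind forecast. The forecaster reasoned that the amino group donates into C7 and that C7 should therefore be a poor electrophile. It reasoned that N8 would be a weak nucleophile, on the mistaken premise that the electrons for the new bond would have to come out of the O3-N8 bond, when in fact N8 has a lone pair of its own to attack with. The forecaster thought that pulling H5 off an unactivated carbon would be costly. With four bonds changing and neither partner activated, it expected a high barrier. The forecaster judged O6 to be fairly basic and argued that C7 would turn electrophilic only once O6 takes up the proton. It therefore expected H5 to sit close to O6 at the saddle point and expected N8-C7 to be long there. In bond-order terms it expected the H5-O6 bond to be the further along of the two.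

The energies are electronic energies at B3LYP-D3/TZVP in the gas phase, each side as the set optimised it, each molecule on its own: the energies and the saddle point come from the RGD1 data set, which assigned the saddle point to this reaction with a trained classifier and reports no path followed from it at a DFT level. Ours are the bond orders (Wiberg, IAO basis) and the IAO charges, at B3LYP-D3(BJ)/def2-SVP on the set's geometries.

How long are the four forming and breaking bonds? The optimised saddle point has N8-C7 at 1.55 Å and H5-O6 at 1.35 Å and C5-H5 at 1.27 Å and O3-N8 at 1.76 Å at the transition state. For the new bond to carbon, the forecast of 2.05 Å for N8-C7 is 0.50 Å longer than the calculated value. The forecast of 1.20 Å for H5-O6 is 0.15 Å shorter than the calculated value and counts as a hit.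

How far has each bond come? In bond orders, the bond order of H5-O6 at the transition state, 0.34, is smaller than that of N8-C7, 0.78. As shares of the change: N8-C7 has made 80% of its change in bond order at the transition state, and H5-O6 has made 40% of its change in bond order. On these two forming bonds: the blind forecast that H5-O6 would be further along than N8-C7 at the transition state does not hold: at the transition state, N8-C7 is further along than H5-O6. The two breaking bonds come next: the bond order of C5-H5 at the transition state, 0.54, and that of O3-N8, 0.58, are about the same. Across the rest of the ring, H5-O6, C5-H5 and O3-N8 are about equally far along at the transition state. For the four as a group, on average the four forming and breaking bonds stand at 52% of their change in bond order at the transition state, and the transition state is central.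

How high is it? The calculation finds a barrier of 68.8 kcal/mol above the separate reactants. Regarding that height, the blind forecast of 58.0 kcal/mol for the barrier lies 10.8 kcal/mol under the calculated value. Setting the two sides against each other yields a reaction energy that comes to -5.4 kcal/mol. The way back has a reverse barrier above the separate products that comes to 74.2 kcal/mol.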